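`CO[B:8](OC)[CH2:6][CH:4]=[CH2:2].FC[CH:5]=[O:7]`

Two bonds have to form, C2-C5 and B8-O7, and one has to break, C6-B8. C4-C6 rises to a double bond, while C2-C4 and O7-C5 each drop to a single bond. The boron compound `C=CCB(OC)OC` and the aldehyde `O=CCF` thus become the single molecule `C=CC[C@H](CF)OB(OC)OC`. At the saddle point of this step the reacting atoms form a ring of six atoms, a boat. That structure and the minima on both sides were optimised at B3LYP-D3(BJ)/def2-SVP in the gas phase. Every other level named below is a single point on those geometries.

A careful reader wants two things settled before trusting any barrier. How high is it for this step? And how far does that number differ from one level to the next? A convention comes ahead of any answer: what follows is electronic energy at B3LYP-D3(BJ)/def2-SVP in the gas phase wherever nothing else is named, with each barrier counted from the separated molecules.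

Take the shifts, beginning with one term alone. What does removing the dispersion term do, the change that leads to B3LYP/def2-SVP? At B3LYP-D3(BJ)/def2-SVP, in electronic energy, the D3(BJ) dispersion term lowers the barrier, counted from the separated molecules, by 8.4 kcal/mol. What does the other basis set do, with the dispersion term kept? Set against B3LYP-D3(BJ)/def2-SVP, B3LYP-D3(BJ)/6-31G(d)//B3LYP-D3(BJ)/def2-SVP moves the barrier, counted from the separated molecules, by 0.8 kcal/mol, which counts as about the same, both in electronic energy in the gas phase. And what of both changes at once? Set against B3LYP-D3(BJ)/def2-SVP, B3LYP/6-31G(d)//B3LYP-D3(BJ)/def2-SVP raises the barrier, counted from the separated molecules, by 9.2 kcal/mol, both in electronic energy in the gas phase. The next question concerns another functional on the original basis set. Set against B3LYP-D3(BJ)/def2-SVP, PBE0-D3(BJ)/def2-SVP//B3LYP-D3(BJ)/def2-SVP lowers the barrier, counted from the separated molecules, by 2.3 kcal/mol, both in electronic energy in the gas phase. One level remains, and it replaces functional and basis set alike. Set against B3LYP-D3(BJ)/def2-SVP, M06-2X/def2-TZVP//B3LYP-D3(BJ)/def2-SVP raises the barrier, counted from the separated molecules, by 5.1 kcal/mol, both in electronic energy in the gas phase.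

A shift is only a difference, so the heights themselves still have to be stated, in the same sequence of levels. The sequence opens with a barrier in electronic energy above the separated molecules at B3LYP-D3(BJ)/def2-SVP in the gas phase that comes to 4.6 kcal/mol. Next stands a barrier in electronic energy above the separated molecules at B3LYP/def2-SVP//B3LYP-D3(BJ)/def2-SVP in the gas phase that comes to 13.0 kcal/mol. The calculation then has a barrier in electronic energy above the separated molecules at B3LYP-D3(BJ)/6-31G(d)//B3LYP-D3(BJ)/def2-SVP in the gas phase that comes to 5.4 kcal/mol. After that comes a barrier in electronic energy above the separated molecules at B3LYP/6-31G(d)//B3LYP-D3(BJ)/def2-SVP in the gas phase that comes to 13.8 kcal/mol. The fifth entry is a barrier in electronic energy above the separated molecules at PBE0-D3(BJ)/def2-SVP//B3LYP-D3(BJ)/def2-SVP in the gas phase that comes to 2.3 kcal/mol. The sequence closes with a barrier in electronic energy above the separated molecules at M06-2X/def2-TZVP//B3LYP-D3(BJ)/def2-SVP in the gas phase that comes to 9.7 kcal/mol.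

One question is left: what does the whole step release between its two sides, level by level? The geometry's own level comes with a -49.2 kcal/mol reaction energy in electronic energy between the separate, relaxed molecules of the two sides at B3LYP-D3(BJ)/def2-SVP in the gas phase. Next stands a -45.0 kcal/mol reaction energy in electronic energy between the separate, relaxed molecules of the two sides at B3LYP/def2-SVP//B3LYP-D3(BJ)/def2-SVP in the gas phase. The calculation then has a -48.2 kcal/mol reaction energy in electronic energy between the separate, relaxed molecules of the two sides at B3LYP-D3(BJ)/6-31G(d)//B3LYP-D3(BJ)/def2-SVP in the gas phase. After that comes a -44.0 kcal/mol reaction energy in electronic energy between the separate, relaxed molecules of the two sides at B3LYP/6-31G(d)//B3LYP-D3(BJ)/def2-SVP in the gas phase. The fifth entry is a -51.8 kcal/mol reaction energy in electronic energy between the separate, relaxed molecules of the two sides at PBE0-D3(BJ)/def2-SVP//B3LYP-D3(BJ)/def2-SVP in the gas phase. The sequence closes with a -49.6 kcal/mol reaction energy in electronic energy between the separate, relaxed molecules of the two sides at M06-2X/def2-TZVP//B3LYP-D3(BJ)/def2-SVP in the gas phase.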